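The ethoxycarbonyl member is drawn as `CCOC(=O)[C@H:6]([CH:5]=[CH2:3])[O:8][C:4](OC)=[CH2:7]>>CCOC(=O)/[CH:6]=[CH:5]\[CH2:3][CH2:7][C:4](OC)=[O:8]`, the cyclopropyl member as `CO[C:4]([O:8][C@@H:6](C1CC1)[CH:5]=[CH2:3])=[CH2:7]>>CO[C:4](=[O:8])[CH2:7][CH2:3]/[CH:5]=[CH:6]\C1CC1`. The two reactions shown share their class: either one, taken from left to right as drawn, is a Claisen-type [3,3]-sigmatropic rearrangement of an allyl vinyl or allyl aryl ether, sulfide or amine.

Both reactions share the labelled atoms C3, C5, C6, O8, C4 and C7, in that sequence on the left-hand side, and a methoxy group on C4. The left-hand side of each is an ether: O8 joins C6 to C4, C6 carries a double bond between C5 and the methylene end C3, and C4 is double-bonded to the methylene end C7. The right-hand side of each is an open-chain methyl ester: C4 is the ester carbon with O8 as its carbonyl oxygen, and the methylene units C7 and C3 link it to a double bond between C5 and C6. On the right-hand side C7-C3 is a new bond, and O8-C6 is lost. C4-O8 and C6-C5 each rise to a double bond; C7-C4 and C5-C3 each drop to a single bond. The one group that is changed stands on C6, an atom whose bonds change. In the ethoxycarbonyl member it is attached through its carbonyl carbon, in the cyclopropyl member through one carbon of the three-membered ring. On the left-hand side, C6 is a stereocentre holding this group, one hydrogen, O8 and C5. On the right-hand side, C6 is an alkene carbon holding the group, one hydrogen and C5, so the group stands directly on the double bond.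

The four reaction energies are electronic energies, computed at B3LYP-D3(BJ)/def2-SVP; the four numbers rest on the structures optimised in the gas phase; for both members the reaction energy is taken between the reactant and the product, each at its lowest located minimum, right-hand side less left-hand side; reaction energies are ranked with their signs, the more negative being the lower, and not ranked at 1.0 kcal/mol or less apart. The ethoxycarbonyl member's reaction energy in the gas phase amounts to -41.0 kcal/mol, the cyclopropyl member's to -36.8 kcal/mol: the ethoxycarbonyl member is lower in reaction energy by 4.2 kcal/mol. The ethoxycarbonyl member has a reaction energy of -40.7 kcal/mol in a conductor-like polarizable continuum model of toluene, the cyclopropyl member one of -37.4 kcal/mol: the ethoxycarbonyl member is lower in reaction energy by 3.3 kcal/mol. The difference, the cyclopropyl member's reaction energy less the ethoxycarbonyl member's, is itself a reaction energy: that of a formal exchange, the cyclopropyl member's reaction run forwards and the ethoxycarbonyl member's run backwards. As the medium changes, the ethoxycarbonyl member's reaction energy shifts by +0.3 kcal/mol, the cyclopropyl member's by -0.6 kcal/mol; the difference reads +4.2 kcal/mol in the gas phase and +3.3 kcal/mol in the conductor-like model of toluene and so changes by 0.9 kcal/mol. Within the class (1,477 counted pairs from 1,515 reactions), 0.3 kcal/mol is the median size of a difference's change, 0.6 kcal/mol that of a reaction energy's shift; in eight pairs out of ten the change is 0.6 kcal/mol or less; a lower member is named in the gas phase in 1,083 pairs; in the conductor-like model of toluene that member stays lower in 1,015, gives way in none, and the call is too close in 68; this pair is part of that count. In the case of one more pair from this class, the difference in the gas phase is kept as the estimate in the conductor-like model of toluene, with 0.6 kcal/mol either way covering eight cases out of ten; in 1,015 of the 1,083 ranked pairs the lower member stays the same; single reaction energies are shifted at least twice as much, 0.6 kcal/mol against 0.3 kcal/mol in the median; the accuracy of the continuum model is not what these counts test. In this pair the difference changes by 0.9 kcal/mol, outside the rule's 0.6 kcal/mol; and the ethoxycarbonyl member keeps the lower reaction energy from the gas phase to the conductor-like model of toluene.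

How often such an estimate holds was counted on some computed cases of the class; for further cases it may hold less often.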